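Student: In `CC(C)/[CH:2]=[N+:8]1\CCC(=O)[N-:5]1.C[N:3]=[CH2:6]>>CC(C)[C@H:2]1[N:8]2CCC(=O)[N:5]2[CH2:6][N:3]1C`, what happens to the atoms, and how high is the climb?

Tutor: Start with the bonds. Two bonds have to form, C2-N3 and N5-C6, and none breaks. C2-N8 drops to a single bond, and N3-C6 drops to a single bond. As drawn, from left to right, this step is a 1,3-dipolar cycloaddition of an azomethine imine to an imine. Partner A is `CC(C)/[CH:2]=[N+:8]1\CCC(=O)[N-:5]1`, which bears C2, N5 and N8, and partner B is `[CH2:6]=[N:3]C`, which bears N3 and C6.

Now look at what sits around those atoms. Partner A is built on a five-membered ring. C2 lies outside that ring and carries an isopropyl group and one hydrogen. N8 is the ring nitrogen with the formal plus charge. N5 has the formal minus charge and is bonded to N8 and to the ring's carbonyl carbon. In partner B, N3 carries a methyl group and C6 is a methylene end. The new bonds join C2 to N3 and N5 to C6, so each end of partner A finds one end of partner B. The product is drawn with two five-membered rings sharing a nitrogen-nitrogen bond.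

Two questions are open at this point. Does the path stop at an intermediate? And how far has each new bond come at the top of the path? Take the path itself: along the path the bonds change in one stage. The optimised transition state has C2-N3 at 2.02 Å and N5-C6 at 2.08 Å at the transition state. At the other end, the calculation has a C2-N3 distance of 1.47 Å at the product end of the path and an N5-C6 distance of 1.44 Å.

Distances are one measure of progress, and bond orders are another. Here, the bond orders are of Wiberg's kind, in the IAO basis and the charges are IAO charges, at B3LYP-D3(BJ)/def2-SVP. The bond order of C2-N3 at the transition state, 0.43, and that of N5-C6, 0.39, are about the same. In the same structure, the two bonds drawn double in the reactants show a bond order of 1.34 for C2-N8 at the transition state and a bond order of 1.51 for N3-C6. On average the two forming bonds stand at 42% of their change in bond order. Placed on the path, the transition state is central.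

How high is that point, then? For the energies, unless the sentence names something else, read every energy as electronic energy at ωB97X-D/def2-SVP on geometries from B3LYP-D3(BJ)/def2-SVP in the gas phase and every barrier as measured from the separated molecules. The transition state computed for this step is the exo one. Computed with several functionals, the barrier in electronic energy above the separated molecules in the gas phase, always with the saddle point and the minima on both sides as optimised at B3LYP-D3(BJ)/def2-SVP, comes to 3.4 kcal/mol at B3LYP-D3(BJ)/def2-SVP, 7.3 kcal/mol at M06-2X/def2-TZVP, 5.7 kcal/mol at PBE0-D3(BJ)/def2-TZVP and 3.8 kcal/mol at ωB97X-D/def2-SVP.

What does it cost to bend each partner into shape, and what do the partners get back from each other? The 17.7 kcal/mol of electronic energy to distort partner A, the 8.2 kcal/mol of electronic energy to distort partner B and the electronic interaction energy of -22.5 kcal/mol between them add up to the barrier of 3.4 kcal/mol in electronic energy above the separated molecules at B3LYP-D3(BJ)/def2-SVP in the gas phase.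

Where does the step end? The calculation closes the path with a -45.1 kcal/mol reaction energy between the separate, relaxed molecules of the two sides, in electronic energy at ωB97X-D/def2-SVP//B3LYP-D3(BJ)/def2-SVP in the gas phase. With the geometries unchanged, a better level, ωB97M-V/def2-TZVP, gives this step a reaction energy of -37.8 kcal/mol.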